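`c12c(n(cc2[C:6]([C:7]([NH:4][c:1]2cc(OC)ncn2)=[O:2])=[O:5])C)cccc1`

We begin at C7-N4, the bond that turns in this molecule: `c12c(n(cc2[C:6]([C:7]([NH:4][c:1]2cc(OC)ncn2)=[O:2])=[O:5])C)cccc1`. The motion is a rotation about the bond from carbon to nitrogen in an N-aryl amide. On the nitrogen end sit H4 and the ring carbon C1, and C1 belongs to a six-membered aromatic ring with two ring nitrogens and a methoxy group. On the carbon end sit the carbonyl oxygen O2 and C6, a second carbonyl carbon that carries O5 and an indole ring system with a methyl group on its nitrogen. OrbMol v2 (a neural network potential) supplied coordinates and energies.

The drawing gives us the connections and leaves the shape open, and we put our questions on the board. Which group faces O2 when we begin, and which when we stop? What happens to C7-N4 while it turns, and does N4 keep its three neighbours in one plane? Does H4 start out in contact with O5, and does it stay there? Does C7-C6 hold still, or does the indole side go along? What does the trip cost, and where does it end on the energy scale?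

We take the two ends of the axis first. At the outset C1 stands on the side of O2, and at the finish H4 does. The torsion angle O2-C7-N4-H4 runs from about 180° through 114° at the top to about 10°. The torsion angle O2-C7-N4-C1 moves from about 0° through -115° at the top to about -170°. At the top C1 and H4 straddle the carbonyl plane and lean away from O2.

Now we read the axis and its nitrogen. C7-N4 goes from 1.36 Å at the outset to 1.43 Å at the top and to 1.37 Å at the finish. The sum of the three bond angles at N4 is 360° at the outset, about 340° at the top and 360° at the finish.

Next we follow H4 along the path. At the outset the distance H4···O5 is 2.1 Å, at the top 2.7 Å, at the finish 3.8 Å.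

Then we look past C7 to the second carbonyl. At the outset the twist about C7-C6 (zero when flat) is about 5°, at the top about 25°, at the finish about 50°. The group joined through C7-C6 turns as well. C7-C6 is 1.55 Å at the outset, 1.55 Å at the top and 1.54 Å at the finish. OrbMol v2 approximates ωB97M-V/def2-TZVPD.

We turn to the energies. The zero is the starting form, with gas-phase electronic energy. The climb from the outset costs a barrier of 19.8 kcal/mol. The path was followed from one starting conformer. The step ends 8.7 kcal/mol above its start. The finish sits behind a return barrier of 11.1 kcal/mol. Only one of the two paths over the top was followed.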